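I begin where the forecaster began. It could see the structures, the bonds that change, the level and the medium. It could see no number from the calculation. So I sit in the same chair and read the drawing. The reaction as drawn is `C1C[C:9](=[CH2:5])[C:7]1=[CH2:6].Fc1cc(F)cc([CH:3]=[O:8])c1>>Fc1cc(F)cc([C@@H:3]2[CH2:6][C:7]3=[C:9](CC3)[CH2:5][O:8]2)c1`. As drawn, from left to right, this step is a hetero-Diels-Alder reaction of a diene with a heterodienophile. Partner A is `[CH2:6]=[C:7]1CC[C:9]1=[CH2:5]`, which bears C5, C6, C7 and C9, and partner B is `[O:8]=[CH:3]c1cc(F)cc(F)c1`, which bears C3 and O8.

Partner A comes up for reading now. It is a four-membered ring of carbon atoms. Two neighbouring ring atoms, C7 and C9, each carry an exocyclic methylene group: C6 sits on C7 and C5 sits on C9. Partner B is an aldehyde. C3 is the carbonyl carbon and O8 is its oxygen. C3 is attached to a benzene ring with two fluorine atoms.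

Now the bookkeeping. Two bonds form: C6-C3 and C5-O8. C6-C7, C9-C5 and C3-O8 each drop to a single bond. C7-C9 rises to a double bond. The product is `Fc1cc(F)cc([C@@H:3]2[CH2:6][C:7]3=[C:9](CC3)[CH2:5][O:8]2)c1`. Its new ring has six atoms: C3, C6, C7, C9, C5 and O8. The four-membered ring stays in place. That settles the atoms. I move on.

What would someone with only this drawing say? The forecaster reasoned that the four-membered ring would hold partner A in the reactive arrangement. It thought no conformational penalty would be paid. It judged a carbonyl to be a weaker partner than an alkene for this step. It reasoned that the two fluorine atoms would make C3 more electrophilic. The forecaster expected C6 to bond readily to C3. It thought oxygen would be the less reactive end. It expected C5-O8 to be considerably longer than C6-C3 at the transition state. The forecaster guessed a definite length for each of the two. It expected a central transition state overall. The forecaster guessed a single value for the barrier from the prearranged diene and the activated carbonyl.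

Now the calculation, one question at a time. How long is C6-C3 at the saddle point? The optimised structure has a C6-C3 distance of 2.07 Å at the transition state. The forecast of 2.05 Å for C6-C3 turned out 0.02 Å too short, which counts as a hit.

And C5-O8? The same structure has a C5-O8 distance of 1.93 Å. The forecast of 2.40 Å for C5-O8 turned out 0.47 Å too long.

I need a scale for those two lengths. The path ends with a C6-C3 distance of 1.55 Å at the product end of the path and a C5-O8 distance of 1.42 Å. I hold on to that and change the measure.

How far have the bonds come? By bond order is meant the Wiberg bond order in the IAO basis, by charge the IAO charge, at B3LYP-D3(BJ)/def2-SVP. On that measure the saddle point carries C6-C3 with a bond order of 0.48 at the transition state and C5-O8 with a bond order of 0.43. C6-C3 has made 49% of its change in bond order, and C5-O8 has made 45% of its change in bond order. The two forming bonds have made 47% of their change in bond order on average. The blind forecast that the transition state would be central holds: the saddle point is central.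

Do the two forming bonds keep pace with each other? At the transition state, C6-C3 and C5-O8 are about equally far along. Along the path C6-C3 and C5-O8 change together, and the path runs in one stage.

What of the bonds that were already there? Inside partner A the saddle point has C7-C9 with a bond order of 1.39 at the transition state, C6-C7 with a bond order of 1.37 and C9-C5 with a bond order of 1.39. The carbonyl of partner B stands with C3-O8 with a bond order of 1.38.

Does charge pass between the partners? Partner A has given up 0.25 e of charge at the transition state, and partner B has taken up 0.25 e of charge at the transition state.

What remains is the energy. Unless something else is named, an energy here is an electronic energy at ωB97M-V/def2-TZVP on geometries from B3LYP-D3(BJ)/def2-SVP in the gas phase and a barrier is counted from the separated molecules. This step's numbers are for its exo transition state, which lies above the endo one.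

I take the cost of shape change to begin with. Bending partner A takes 28.4 kcal/mol of electronic energy to distort partner A into its transition-state shape at B3LYP-D3(BJ)/def2-SVP in the gas phase. Bending partner B takes 15.1 kcal/mol of electronic energy to distort partner B into its transition-state shape at B3LYP-D3(BJ)/def2-SVP in the gas phase. The electronic distortion energy of partner A at B3LYP-D3(BJ)/def2-SVP in the gas phase, 28.4 kcal/mol, is larger than that of partner B, 15.1 kcal/mol. Against those two costs stands an electronic interaction energy of -23.1 kcal/mol between the two distorted partners at the transition state at B3LYP-D3(BJ)/def2-SVP in the gas phase. The 28.4 kcal/mol of electronic energy to distort partner A, the 15.1 kcal/mol of electronic energy to distort partner B and the electronic interaction energy of -23.1 kcal/mol between them add up to the barrier of 20.4 kcal/mol in electronic energy above the separated molecules at B3LYP-D3(BJ)/def2-SVP in the gas phase.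

Where does the step end in energy? The calculation arrives at a -21.9 kcal/mol reaction energy at ωB97M-V/def2-TZVP//B3LYP-D3(BJ)/def2-SVP in the gas phase, in electronic energy, between the separate, relaxed molecules of the two sides.

One question is left, and it is the height of the climb. The answer is a barrier of 25.3 kcal/mol at ωB97M-V/def2-TZVP//B3LYP-D3(BJ)/def2-SVP in the gas phase, in electronic energy, above the separated molecules. The blind forecast of 24.0 kcal/mol for the barrier in electronic energy above the separated molecules at ωB97M-V/def2-TZVP//B3LYP-D3(BJ)/def2-SVP in the gas phase turned out 1.3 kcal/mol too low, which counts as a hit.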